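`O=C(O)c1c[c:6]([CH3:1])[n:9](-[c:2]2[c:5]([CH3:4])c(Cl)c(Cl)c[cH:7]2)[c:3]1C(F)(F)[F:8]`

A five-membered pyrrole ring and a six-membered benzene ring are joined by a single bond, from the ring nitrogen N9 to the ring carbon C2. The structure is `O=C(O)c1c[c:6]([CH3:1])[n:9](-[c:2]2[c:5]([CH3:4])c(Cl)c(Cl)c[cH:7]2)[c:3]1C(F)(F)[F:8]`. The moving part is the bond N9-C2. The pyrrole also carries a carboxylic acid, and the benzene ring carries a pair of chlorines. No bond forms or breaks: this is the passage of two joined aromatic rings through a common plane. Of the four atoms beside the axis, C3 bears a trifluoromethyl group, C6 bears a methyl group, C7 bears a hydrogen and C5 bears a methyl group. In the flat form C6 lines up with C7, and C3 with C5. The origin of both energies and geometries is OrbMol v2, a neural network potential.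

The forecaster, with only the drawing and the motion in hand, reasoned that the occupied positions around the bond left the rings no reason to sit other than almost perpendicular, with weak conjugation across the bond and a slight tilt allowed by the unequal sides. The passage in question looked like the harder of the available routes, and the forecaster judged the meeting of the trifluoromethyl group with the aryl methyl to dominate it. The carboxylic acid seemed to buttress the trifluoromethyl group, and the neighbouring chlorine seemed to back up the methyl. The five-membered ring, splaying its substituents outward, appeared to make these contacts milder than in a comparable biphenyl. Further relief was expected from bending at N9 and C2, from bowing of both rings out of their planes and from rotation of the trifluoromethyl group. Even so, the forecaster concluded that giving up the perpendicular arrangement would be costly, with little conjugation gained in return, and committed to a high barrier.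

The calculation begins with the angle between the rings. The twist of one ring against the other goes from about 80° at the start to 22° in the transition structure and to about 85° at the end. On the twist at the start the forecaster gave 85°, which is about 5° too wide. The geometry around the axis comes next. At the transition state the torsion C6-N9-C2-C5 comes to 172°. N9-C2 runs from 1.43 Å through 1.46 Å at the saddle to 1.43 Å. The angle C3-N9-C2 passes from 128° at the start to 131° at the saddle and to 129° at the end. The forecast had named bending at N9 as one outlet, and that angle is the place to read it. The contacts follow, taken one side at a time. Where C6 passes C7, the nearest approach is H1···H7 at 1.97 Å. At the transition state, where C3 meets C5, F8···H4 is down to 2.10 Å. Behind these distances stands a single reference method. The potential was built to copy ωB97M-V/def2-TZVPD. The energies rest on the same footing. The zero is the starting form, in gas-phase electronic energy. From that zero the path climbs over a barrier of 39.4 kcal/mol. One initial conformer underlies the barrier. End minus start comes to 0.0 kcal/mol, and the two count as level. For the barrier the forecast was 30.0 kcal/mol, 9.4 kcal/mol too low. All of these figures belong to the passage described at the outset. The passage with C6 facing C5 was not computed.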